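Let us put the step on the board and read the structures before anything else: `[CH:2]#[N+:6][S-:9].CO[C@@H](C)[CH:8]=[O:5]>>CO[C@@H](C)[C@H:8]1[S:9][N:6]=[CH:2][O:5]1`. Partner A is `[CH:2]#[N+:6][S-:9]`, which bears C2, N6 and S9, and partner B is `CO[C@@H](C)[CH:8]=[O:5]`, which bears O5 and C8. On partner A, C2 carries one hydrogen and is drawn with a triple bond to N6. N6 carries S9, with a formal plus charge on N6 and a formal minus charge on S9. On partner B, O5 and C8 form the carbonyl group. C8 carries one hydrogen, and its neighbouring carbon bears a methoxy group and a methyl group.

The step drawn here, read from left to right, is a 1,3-dipolar cycloaddition of a nitrile sulfide to a carbonyl group.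

Now let us go across the arrow. The product, `CO[C@@H](C)[C@@H:8]1[O:5][CH:2]=[N:6][S:9]1`, holds a five-membered ring. C2-O5 forms and S9-C8 forms. O5-C8 drops to a single bond, and C2-N6 is drawn triple on the left and double on the right. That leaves us with some open questions. Does the path stop at an intermediate on the way? What do the new contacts look like at the saddle point, and how far has each bond come? Which partner gives electrons?

Taking the path itself, the path runs in one stage. At the saddle point we find 2.00 Å for C2-O5 and 2.57 Å for S9-C8 at the transition state. The path ends with C2-O5 at 1.36 Å at the product end of the path and S9-C8 at 1.87 Å.

Next we want a scale for bond change. The charges are IAO charges and the bond orders are of Wiberg's kind, in the IAO basis, at B3LYP-D3(BJ)/def2-SVP. On this scale, C2-O5 has made 27% of its change in bond order at the transition state, and S9-C8 has made 35% of its change in bond order. On the side of the old multiple bonds, the saddle point has C2-N6 with a bond order of 2.31 and O5-C8 with a bond order of 1.58. Over the pair of new bonds, the two forming bonds have made 31% of their change in bond order on average, and this is an early transition state.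

Let us turn to the electrons. The gap from the HOMO of partner A to the LUMO of partner B at B3LYP-D3(BJ)/def2-SVP, 5.3 eV, is smaller than the gap from the HOMO of partner B to the LUMO of partner A at B3LYP-D3(BJ)/def2-SVP, 6.4 eV. In the charges, partner A has given up 0.11 e of charge at the transition state, and partner B has taken up 0.11 e of charge at the transition state.

How high is the climb? What follows is electronic energy at ωB97M-V/def2-TZVP on geometries from B3LYP-D3(BJ)/def2-SVP in the gas phase wherever nothing else is named, with each barrier counted from the complex of the two partners. The climb comes out as a barrier of 10.3 kcal/mol in electronic energy above the complex of the two partners at ωB97M-V/def2-TZVP//B3LYP-D3(BJ)/def2-SVP in the gas phase.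

And where does the step end? The calculation finds a reaction energy of -38.6 kcal/mol in electronic energy between the minima at the two ends of the path at ωB97M-V/def2-TZVP//B3LYP-D3(BJ)/def2-SVP in the gas phase.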